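`COC(=O)Oc1ccc([C:3]2=[CH:9][C:6](=[O:5])[C:10](=[O:2])[O:7]2)cc1`

The groups at the reacting atoms can be read off the drawing: C3 carries a phenyl ring with a methoxycarbonyloxy group in the para position, C9 carries one hydrogen, and C6 and C10 each carry a carbonyl oxygen, O5 and O2: `COC(=O)Oc1ccc([C:3]2=[CH:9][C:6](=[O:5])[C:10](=[O:2])[O:7]2)cc1>>COC(=O)Oc1ccc([C:3]([CH:9]=[C:6]=[O:5])=[O:7])cc1.[C-:10]#[O+:2]`. As drawn, from left to right, this step is a loss of carbon monoxide from a furan-2,3-dione to an alpha-oxoketene. The reactant `COC(=O)Oc1ccc([C:3]2=[CH:9][C:6](=[O:5])[C:10](=[O:2])[O:7]2)cc1` contains a five-membered ring made of C3, C9, C6, C10 and O7. In this ring C3 and C9 are joined by a double bond, and C6 and C10 are adjacent carbonyl carbons. O7 is the ring oxygen and links C3 to C10, so C10 is the carbonyl carbon of a cyclic ester and C6 is that of a ketone. The atoms of the methoxycarbonyloxy group bear no labels, and none of its bonds appears among those that change. Two bonds break: O7-C10 and C10-C6. Atoms C10 and O2 depart as carbon monoxide, `[C-:10]#[O+:2]`, drawn with a triple bond between them, a formal negative charge on C10 and a formal positive charge on O2. The ring is gone, and what remains is the open chain `COC(=O)Oc1ccc([C:3](=[O:7])[CH:9]=[C:6]=[O:5])cc1`. O7-C3 rises to a double bond, C9-C3 drops to a single bond, and C6-C9 rises to a double bond. C3 is now a ketone carbon bearing the phenyl ring, and C6 is the central carbon of the ketene unit, doubly bonded to both C9 and O5.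

Barriers from the reactant at its lowest located minimum, in electronic energy, in the gas phase, on geometries optimised at B3LYP-D3(BJ)/def2-SVP. From M06-2X/def2-TZVP to ωB97M-V/def2-TZVP this step's barrier goes from 29.4 kcal/mol to 28.1 kcal/mol: by -1.3 kcal/mol. Its class, 219 steps computed alike, has a median of -1.0 kcal/mol for that change, with eight of ten from -1.5 kcal/mol to -0.4 kcal/mol: this step lies inside that span. A next step of this class computed alike: its barrier at M06-2X/def2-TZVP plus the class's median, give or take 0.6 kcal/mol, is what to expect at ωB97M-V/def2-TZVP: it held in eight of ten or more of these steps. For this step too the sum came within the allowance: 28.4 kcal/mol, 0.3 kcal/mol from its barrier at ωB97M-V/def2-TZVP.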